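The bonds that form and break in `O=[C:9]1NC[CH2:2][O:4]1>>O=[CH:9]NC[CH:2]=[O:4]`, the first reaction, and in `C[O:8]/[C:6](C)=N\[CH:5]=[CH:11]/C>>C[O:8][CH:11](C)[CH:5]1N=[C:6]1C`, the second reaction, are what I want down to start with. Take the ring molecule on the left of the first drawing. C9-H2 forms. C2-H2 breaks. C9-O4 breaks. C2-O4 rises to a double bond, and that entry is a change of order: O4 stays bonded to C2 on both sides of the arrow. One bond forms and two break. Now the open chain on the left of the second drawing. C6-C5 forms. C11-O8 forms. C6-O8 breaks. C5-C11 drops to a single bond, with C5 and C11 still joined on the right. Two bonds form and one breaks, the reverse of the tally for the ring molecule.

Next, what these molecules are. The reactant `O=[C:9]1NC[CH2:2][O:4]1` is a cyclic carbamate: a five-membered ring of C9, the ring nitrogen, a methylene carbon, C2 and O4. C9 carries a carbonyl oxygen outside the ring and sits between the nitrogen and O4. The nitrogen has one hydrogen. The methylene carbon on nitrogen is a bystander, a methylene group on both sides. C2 is the other ring methylene, with H2 as one of its two hydrogens and O4 as its link back to C9. H2 goes from C2 over to C9, and O4 comes off C9 and keeps C2 as its one partner, all in the same step. The reacting atoms C9, H2, C2 and O4 form a ring of four atoms at the transition state. The product `O=[CH:9]NC[CH:2]=[O:4]` has no ring left. It is an open chain: a formyl group on the nitrogen, the nitrogen's hydrogen in place, the bystander methylene, and an aldehyde group at the other end. C9 went in as a carbon with two oxygens and a nitrogen on it and comes out with one oxygen, one nitrogen and H2. C2 went in as a ring carbon with a single bond to oxygen and comes out as the aldehyde carbon, with a single hydrogen of its own. Where the reactant holds one carbonyl group, the product holds two.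

The second reaction's reactant `C[O:8]/[C:6](C)=N\[CH:5]=[CH:11]/C` has no ring at all. Walking along it: C6 carries a methyl group and, through O8, a methoxy group; C6 is doubly bonded to the chain nitrogen; that nitrogen is singly bonded to C5; C5 is doubly bonded to C11; C11 ends the chain with a methyl group. C5 and C11 each carry one hydrogen. The nitrogen links a carbon-nitrogen double bond to a carbon-carbon double bond. O8 takes its methyl group from C6 over to C11, and C6 bonds to C5 across the nitrogen. C6-C5 closes a ring of three atoms: C5, the nitrogen and C6. The reacting atoms C6, C5, C11 and O8 form a ring of four atoms at the transition state. The product `C[O:8][CH:11](C)[CH:5]1N=[C:6]1C` is an azirine. The double bond between C6 and the nitrogen is still there, now inside the ring, and C6 keeps its methyl group. C5 is a ring carbon with one hydrogen, and it bears a side chain that starts at C11. C11 keeps its hydrogen and its methyl group and now carries O8 with the methyl group on it. Every hydrogen in the second reaction stays on the atom that held it on the left.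

Now the two side by side. Each reaction turns one molecule into another with the same atoms. Each has three bonds that form or break and one change of order, and each has a ring of four reacting atoms. Beyond that the drawings part ways. A ring opens in the first reaction and a ring closes in the second. What travels is a lone hydrogen in the ring molecule and a whole methoxy group in the open chain. The ring molecule has six heavy atoms and two oxygens, the open chain eight heavy atoms and one oxygen. Put in terms of the atoms at the changing bonds, one or more of the bonds that form or break in the first reaction end at a hydrogen atom, in the second reaction none does; both start from one molecule and end as one; the two are paired because their electronic barriers lie within 5.0 kcal/mol, their heavy atoms within three, they share no molecule and are not of one class.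

The level is ωB97M-V/def2-TZVP on geometries from B3LYP-D3(BJ)/def2-SVP in the gas phase throughout; each barrier is counted from the minimum at the reactant end of the path. A frequency calculation at B3LYP-D3(BJ)/def2-SVP gives the zero-point and thermal terms; the temperature is 298.15 K.

The first reaction's barrier in kcal/mol: electronic energy 91.4; with zero-point energy 86.3; enthalpy 86.5; free energy (harmonic, 1 atm) 86.1; free energy (low modes after Grimme, 1 M) 86.1.

For the second reaction, in kcal/mol: 93.3 in electronic energy, 90.1 with zero-point energy, 90.0 as an enthalpy, 90.9 as a free energy (harmonic, 1 atm), 90.6 as a free energy (low modes after Grimme, 1 M).

From 1 atm to 1 M neither free-energy barrier moves: in each reaction one species becomes one saddle point. The low modes' treatment after Grimme moves the first reaction's barrier by 0.0 and the second's by -0.3 kcal/mol in the last step, apart from the standard state.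

The second reaction's barrier is the higher in both: by 1.9 kcal/mol in electronic energy and by 4.5 kcal/mol in free energy (low modes after Grimme, 1 M), a gap wider by 2.6 kcal/mol. Zero-point energy gives -1.9, the step to enthalpy +0.3, the step to free energy -1.3 and the last step +0.3 kcal/mol to the first reaction's barrier less the second's: in sum -2.6 kcal/mol, from -1.9 kcal/mol in electronic energy to -4.5 kcal/mol in free energy (low modes after Grimme, 1 M); a plus raises the first reaction's barrier against the second's. No other step moves the gap as far as zero-point energy does; that step leads in 74 of every 100 pairs of this kind (a hydrogen at the changing bonds in one reaction alone; both from one molecule to one) drawn as this one is, computed alike, in which one step leads at all. Zero-point energy shifts the first reaction's barrier by -5.1 and the second reaction's by -3.2 kcal/mol; 1.9 kcal/mol lies between the two steps, and the lower one is the first reaction's.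

C2-H2 sits on the ring carbon joined to O4 and to the methylene on nitrogen. Above 2,500 cm-1 the first reaction has five modes in the reactant and four at the saddle point, the second eleven and eleven; in both the first count equals the number of bonds to hydrogen atoms; in the first reaction one bond to hydrogen breaks, C2-H2, and one such mode is missing at the saddle point; in the second reaction none breaks and none is missing.

On the drawings, the hydrogens of the cyclic carbamate sit on the nitrogen and on two ring carbons, and those of the open chain sit on three methyl groups and two alkene carbons. The modes above 2,500 cm-1 move the first reaction's barrier by -4.6 and the second's by -0.5 kcal/mol: the first reaction's part is the lower by 4.1 kcal/mol; all other modes together move the first's by -0.5 and the second's by -2.7 kcal/mol.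

My own pair is the ring opening with its travelling hydrogen beside the methoxy shift of the open chain: as in 79 of 100 pairs of this kind, the reaction with a hydrogen among the atoms whose bonds form or break has the lower zero-point step; this share is counted over all pairs of the kind, and asks only which zero-point step is the lower.

In the first reaction one stretch of a bond to hydrogen, a mode above 2,500 cm-1, is there in the reactant and not at the saddle point: that of the bond that breaks; its zero-point energy comes off the barrier; all other modes together take back 2.2 kcal/mol of the 4.1 kcal/mol that the modes above 2,500 cm-1 put between the two zero-point steps.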